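Let us put the step on the board: `c1cc([C:8]2=[CH:1][C@H:2]([B:9]3OCCO3)[CH:3]=[CH:4]2)co1>>c1cc([C:8]2=[CH:4][C@@H:3]([B:9]3OCCO3)[CH:2]=[CH:1]2)co1`.

The forecaster thought at once of the empty p orbital on boron, which should reach into the diene pi system as boron slides across the edge between C2 and C3. Let us read what is drawn. The ring holds five carbons: C8, C1, C2, C3 and C4. The furyl group stands on C8. B9 heads a five-membered ring with two oxygens. C2 carries B9 on the left of the arrow, and C3 carries it on the right. B9-C3 forms and B9-C2 breaks. C2-C1 and C4-C8 rise to double bonds, while C3-C4 and C8-C1 drop to single bonds.

As drawn, from left to right, this step is a [1,5]-sigmatropic shift of a boryl group around a cyclopentadiene ring.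

The two sides of this step are mirror images of one molecule, which a drawing without stereo marks does not show: the step is degenerate.

Back to the forecaster and the height of the climb. The forecaster reasoned that the two oxygens on boron would give lone-pair density to that empty orbital. That donation should weaken the bridging contact and push the barrier up. The forecaster judged the delocalized ring an excellent partner for boron. The furyl group on C8 was thought to do little from its remote place. The forecaster guessed a barrier from these weights.

Then the geometry. The forecaster reasoned that a degenerate step should have a symmetric transition state. Boron should bridge C2 and C3 equally. Each partial bond to boron should be stretched beyond a normal single bond. Neither should come close to separation. The forecaster concluded that the transition state would be central.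

Now we turn to the calculation. The path has a single stage, and its saddle point carries a single imaginary frequency of 394i cm-1. We fix our terms: the setting, unless another is named: enthalpy, ωB97M-V/def2-TZVP//B3LYP-D3(BJ)/def2-SVP, the gas phase, with a barrier measured from the reactant at its lowest located minimum. Across the step the calculation has a reaction energy of 0.0 kcal/mol at ωB97M-V/def2-TZVP//B3LYP-D3(BJ)/def2-SVP in the gas phase, in enthalpy, between the reactant and the product, each at its lowest located minimum.

How high is the climb? The calculation gives a 13.3 kcal/mol barrier at ωB97M-V/def2-TZVP//B3LYP-D3(BJ)/def2-SVP in the gas phase, in enthalpy, above the reactant at its lowest located minimum. The blind forecast of 13.0 kcal/mol for the barrier in enthalpy above the reactant at its lowest located minimum at ωB97M-V/def2-TZVP//B3LYP-D3(BJ)/def2-SVP in the gas phase was 0.3 kcal/mol too low, which counts as a hit.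

Take the bond that breaks. We start from a B9-C2 distance of 1.58 Å at the reactant end of the path, and the saddle point stretches this to a B9-C2 distance of 1.78 Å at the transition state. The forecast of 1.98 Å for B9-C2 was 0.20 Å too long.

Now the bond that forms. The optimised structure has a B9-C3 distance of 1.76 Å. The forecast of 1.98 Å for B9-C3 was 0.22 Å too long. The other end of the path brings a B9-C3 distance of 1.58 Å at the product end of the path. Let us set the two saddle-point distances next to each other on the board. B9-C3 at the transition state, 1.76 Å, and B9-C2, 1.78 Å, are about the same.

We want the electrons as well as the distances. The charges are IAO charges and the bond orders are of Wiberg's kind, in the IAO basis, at B3LYP-D3(BJ)/def2-SVP. The two bonds to boron carry a bond order of 0.50 for B9-C2 at the transition state and a bond order of 0.52 for B9-C3. Around the ring we read a bond order of 1.32 for C2-C1 and a bond order of 1.40 for C4-C8. Beside them stand a bond order of 1.30 for C3-C4 and a bond order of 1.39 for C8-C1.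

What about the charges? We begin with B9 with a charge of 0.50 e at the reactant end of the path, and the saddle point has B9 with a charge of 0.50 e at the transition state. On the two ring carbons we begin with C2 with a charge of -0.26 e at the reactant end of the path and C3 with a charge of -0.14 e. The saddle point has C2 with a charge of -0.20 e at the transition state and C3 with a charge of -0.20 e.

How far has each bond to boron travelled? B9-C3 has covered 56% of the way to its product bond order, and B9-C2 has covered 47% of the way to its product bond order. The two forming and breaking bonds have made 52% of their change in bond order on average. The motion over the barrier gives us one more view: of the stretching of the two forming and breaking bonds in the imaginary mode, B9-C3 makes up 47%. The blind forecast that the transition state would be central holds: the saddle point is central.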